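Look at the ring of four atoms at the saddle point of `O=[C:3](O)[NH:2]/[CH:6]=[N:4]/O>>[H]/[N:2]=[CH:6]/[N:4](O)[C:3](=O)O`: C3, N2, C6 and N4. What can you read off the drawn structures? On the left, C3 carries a doubly bonded oxygen and a hydroxyl group, and it stands on N2. N2 is joined to C6, and C6 is doubly bonded to N4, which carries a hydroxyl group of its own. On the right, C3 stands on N4, and N2 is doubly bonded to C6. What has to happen, then? C3-N4 forms and N2-C3 breaks. N2-C6 rises to a double bond, and C6-N4 drops to a single bond. The carboxyl group has moved from one nitrogen to the other, and the hydrogen stays on N2.

The saddle point and the minima on both sides were optimised at B3LYP-D3(BJ)/def2-SVP, and every other level here is a single point on those geometries. So you have three questions. How high is the barrier at the geometry's own level? What do the other levels give? How large is each shift?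

Let us fix the convention for you: the level is B3LYP-D3(BJ)/def2-SVP in the gas phase and the energies are given in electronic energy, unless something else is named; a barrier is counted from the minimum at the reactant end of the path. At the geometry's own level, the calculation gives a barrier of 49.9 kcal/mol in electronic energy above the minimum at the reactant end of the path at B3LYP-D3(BJ)/def2-SVP in the gas phase. Now take the next level, which yields, on those same geometries, a barrier of 50.0 kcal/mol in electronic energy above the minimum at the reactant end of the path at M06-2X/def2-TZVP//B3LYP-D3(BJ)/def2-SVP in the gas phase. And the third level? Here you find a barrier of 48.7 kcal/mol in electronic energy above the minimum at the reactant end of the path at ωB97M-V/def2-TZVP//B3LYP-D3(BJ)/def2-SVP in the gas phase.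

What about the two ends of the path? Start again with the geometry's own level, which has a reaction energy of 12.1 kcal/mol in electronic energy between the minima at the two ends of the path at B3LYP-D3(BJ)/def2-SVP in the gas phase. The next level comes to a reaction energy of 11.7 kcal/mol in electronic energy between the minima at the two ends of the path at M06-2X/def2-TZVP//B3LYP-D3(BJ)/def2-SVP in the gas phase. The third gives you a reaction energy of 11.9 kcal/mol in electronic energy between the minima at the two ends of the path at ωB97M-V/def2-TZVP//B3LYP-D3(BJ)/def2-SVP in the gas phase.

Now return to the barrier and set each of the other levels against the geometry's own level. Going from B3LYP-D3(BJ)/def2-SVP to M06-2X/def2-TZVP//B3LYP-D3(BJ)/def2-SVP, in electronic energy in the gas phase, moves the barrier, counted from the minimum at the reactant end of the path, by 0.1 kcal/mol, which counts as about the same. And the third level? Going from B3LYP-D3(BJ)/def2-SVP to ωB97M-V/def2-TZVP//B3LYP-D3(BJ)/def2-SVP, in electronic energy in the gas phase, lowers the barrier, counted from the minimum at the reactant end of the path, by 1.2 kcal/mol.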